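The forecaster could see the structures, the bonds that change, the level and the medium. It could see no energy, no length and no charge. So I start where it started, with the drawing. The reaction is `N#CC[CH:7]=[CH2:5].Fc1c(F)c(F)c([C:9](=[O:6])[O:10][OH:3])c(F)c1F>>N#CC[C@@H:7]1[CH2:5][O:3]1.Fc1c(F)c(F)c([C:9]([OH:6])=[O:10])c(F)c1F`. As drawn, from left to right, this step is an epoxidation of an alkene by a peracid (the Prilezhaev reaction). Partner A is `[CH2:5]=[CH:7]CC#N`, which bears C5 and C7, and partner B is `[O:6]=[C:9]([O:10][OH:3])c1c(F)c(F)c(F)c(F)c1F`, which bears O3, H3, O6, C9 and O10.

I read the atoms one by one. C5 is the methylene end of the double bond. C7 is the other end, and it bears the cyanomethyl chain. O3 is the outer oxygen of the peroxide link, bonded to O10 and to H3. O10 is bonded to C9, and C9 also carries O6 and the pentafluorophenyl ring. Now I list what must happen. C5-O3 and C7-O3 form. O3-O10 breaks. O3-H3 breaks and H3-O6 forms. The new ring in the product has three atoms.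

Next I retell the forecast, and I keep it apart from the numbers. The forecaster reasoned that the cyano group would pull density out of the double bond and make it a poorer nucleophile. It reasoned that the pentafluorophenyl ring would make the outer oxygen strongly electrophilic. The forecaster concluded that these two effects would balance out to a barrier somewhat below that of a plain alkene with a simple alkyl peracid. The forecaster reasoned that C7-O3 would still be long at the saddle point, since the alkene would be only weakly polarized. The forecaster expected the proton transfer to trail the oxygen transfer, so H3-O6 should stay long. It concluded that the geometry would stay closer to the reactants than to the products, which would mean an early transition state.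

Now I go to the calculation, one question at a time. Height comes first. The level is ωB97M-V/def2-TZVP//B3LYP-D3(BJ)/def2-SVP in the gas phase, the energies are given in electronic energy and a barrier is counted from the separated molecules, unless something else is named. I note a barrier that comes to 13.4 kcal/mol above the separated molecules, in electronic energy at B3LYP-D3(BJ)/def2-SVP in the gas phase. The figure to judge is a barrier that comes to 24.3 kcal/mol above the separated molecules, in electronic energy at ωB97M-V/def2-TZVP//B3LYP-D3(BJ)/def2-SVP in the gas phase. The blind forecast of 15.0 kcal/mol for the barrier in electronic energy above the separated molecules at ωB97M-V/def2-TZVP//B3LYP-D3(BJ)/def2-SVP in the gas phase lies 9.3 kcal/mol under the calculated value.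

Where does that climb go? I split the saddle point into its two partners. The electronic distortion energy of partner B at B3LYP-D3(BJ)/def2-SVP in the gas phase, 27.3 kcal/mol, is larger than that of partner A, 2.3 kcal/mol. Against this stands an electronic interaction energy of -16.3 kcal/mol between the two distorted partners at the transition state at B3LYP-D3(BJ)/def2-SVP in the gas phase.

Now the orbitals. The gap from the HOMO of partner A to the LUMO of partner B at B3LYP-D3(BJ)/def2-SVP, 5.5 eV, is smaller than the gap from the HOMO of partner B to the LUMO of partner A at B3LYP-D3(BJ)/def2-SVP, 7.3 eV.

Charge is next, and I fix the terms for it. Bond orders are Wiberg bond orders in the IAO basis and charges are IAO charges, at B3LYP-D3(BJ)/def2-SVP. Partner A has given up 0.32 e of charge at the transition state. The inner peroxide oxygen shows -0.14 e on O10 at the reactant end of the path and then -0.32 e on O10 at the transition state.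

Now the saddle point itself. I begin with the bond to the substituted carbon. The optimised structure has a C7-O3 distance of 2.00 Å. The forecast of 2.02 Å for C7-O3 is 0.02 Å longer than the calculated value and counts as a hit. Beside it stands a C5-O3 distance of 2.13 Å.

The hydrogen comes next. Its new partner stands at an H3-O6 distance of 1.61 Å. The forecast of 1.50 Å for H3-O6 is 0.11 Å shorter than the calculated value. For the bond it leaves, I set an O3-H3 distance of 0.99 Å at the reactant end of the path beside an O3-H3 distance of 1.01 Å at the transition state. For the peroxide link, I set an O3-O10 distance of 1.43 Å at the reactant end of the path beside an O3-O10 distance of 1.84 Å at the transition state.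

One question remains: how far has each bond come? On the ring side, C7-O3 stands at 35% of its change in bond order. In the peroxide link, O3-O10 stands at 47% of its change in bond order. At the receiving oxygen, H3-O6 stands at 16% of its change in bond order. Over the whole set, the several forming and breaking bonds have made 28% of their change in bond order on average. The blind forecast that the transition state would be early holds: the transition state is early.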